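`FC(F)[C:5]#[N+:6][S-:7].COC(=O)O[CH:1]=[C:8](C)C>>COC(=O)O[C@@H:1]1[C:5](C(F)F)=[N:6][S:7][C:8]1(C)C`

`C[C:5]#[N+:6][S-:7].COC(=O)O[CH:1]=[C:8](C)C>>COC(=O)O[C@@H:1]1[C:5](C)=[N:6][S:7][C:8]1(C)C`

As drawn, from left to right, either reaction is a 1,3-dipolar cycloaddition of a nitrile sulfide to an alkene.

The one change between the two structures is the group on C5 of the nitrile sulfide: the difluoromethyl member carries a difluoromethyl group there, a carbon bearing two fluorines and one hydrogen, and the methyl member carries a methyl group. In each member the nitrile sulfide is an open chain of three atoms, C5, N6 and S7, drawn with a triple bond between C5 and N6, a positive formal charge on N6 and a negative formal charge on S7. Its partner is the same alkene in both members, a methyl carbonate of an enol: C1 holds one hydrogen and the carbonate oxygen, C8 holds two methyl groups, and a double bond joins C1 and C8. In both members two bonds form: C5-C1 joins the carbon end of the nitrile sulfide to the alkene carbon that bears the carbonate oxygen, and S7-C8 joins the sulfur end to the alkene carbon that bears the methyl groups. No bond is drawn as breaking. C1-C8 drops to a single bond. The varied group stands directly on C5, a reacting atom on which a new bond forms. Each product is a five-membered ring of three carbons, one nitrogen and one sulfur, with the nitrogen and the sulfur bonded to each other. A double bond links C5 and N6 in that ring, and the varied group remains on C5 as a ring substituent.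

A gap is called only where it is larger than 1.0 kcal/mol; both media use one set of geometries, optimised in the gas phase; all barriers here are electronic energies from one level, B3LYP-D3(BJ)/def2-SVP; either member's barrier starts from the separated molecules. For the difluoromethyl member the barrier in the gas phase is 3.1 kcal/mol, for the methyl member it is 8.1 kcal/mol; between the two lies a gap of 5.0 kcal/mol, the difluoromethyl member being the lower. In a conductor-like polarizable continuum model of toluene, the difluoromethyl member has a barrier of 4.5 kcal/mol and the methyl member one of 10.2 kcal/mol: the two lie 5.7 kcal/mol apart, and the difluoromethyl member has the lower barrier. With the change of medium the difluoromethyl member's barrier moves by +1.4 kcal/mol and the methyl member's by +2.1 kcal/mol; the methyl member's barrier less the difluoromethyl member's makes a gap of +5.0 kcal/mol before the change and of +5.7 kcal/mol after, a move of 0.7 kcal/mol. Among 522 counted pairs that 364 reactions of the class form, a barrier's move has a median size of 1.5 kcal/mol, a gap's move one of 0.3 kcal/mol, and eight of ten gaps move by no more than 0.6 kcal/mol; counted over the 284 pairs whose gap is called in the gas phase: the same order in the conductor-like model of toluene in 258, the other order in none, too close to call in 26; this pair is one of those counted. Should a further pair of this class come up, carry the gap over from the gas phase to the conductor-like model of toluene unchanged and allow 0.6 kcal/mol, which covers eight cases of ten; against a gap's 0.3 kcal/mol, a barrier's own median move is 1.5 kcal/mol: twice as much or more; none of these numbers says how accurate the continuum model is. The gap of this pair moves by 0.7 kcal/mol, which lies beyond the 0.6 kcal/mol that covers eight cases of ten; the difluoromethyl member has the lower barrier in the gas phase and in the conductor-like model of toluene alike: the order holds.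

How often such an estimate holds was counted on some computed cases of the class; for further cases it may hold less often.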